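Start with what sits around the reacting atoms in `C=[C:4](C)[CH2:9][NH:3]/[N:1]=[N:6]/C`. C4 is the inner carbon of an isopropenyl group: it carries a methyl group, a double bond to a terminal methylene, and a single bond to the methylene carbon C9. C9 in turn hangs on N3, which bears one hydrogen. N3 is bonded to N1, N1 is drawn with a double bond to N6, and N6 ends the chain with a methyl group of its own. That makes a chain of three nitrogens with an allyl-type carbon arm at one end and a methyl group at the other.

The product is `C=[C:4](C)[N:6](C)/[N:1]=[NH+:3]\[CH2-:9]`. Reading the two drawings side by side, the isopropenyl carbon changes partners. C9-C4 breaks, and C4-N6 forms, so the alkenyl group ends up on the nitrogen that already carried the methyl group. C9 stays on N3 and is left as a terminal methylene drawn with a negative charge, next to N3 drawn with a positive charge and still holding its hydrogen. The double bond of the nitrogen chain is drawn between N1 and N3 in the product, where it stood between N1 and N6 in the starting material. The product is thus written with separated formal charges, the starting material with none.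

Two things are open for anyone planning around such a step. How high is the barrier for moving a carbon group from C9 to N6? And how far does the answer differ from one level of theory to another?

A word on conventions comes before any energy: what follows is electronic energy at B3LYP-D3(BJ)/def2-SVP in the gas phase wherever nothing else is named, with each barrier counted from the minimum at the reactant end of the path.

The stationary points were located once and then re-evaluated at three further levels: with the saddle point and the minima on both sides kept as optimised at B3LYP-D3(BJ)/def2-SVP, the barrier in electronic energy above the minimum at the reactant end of the path in the gas phase comes to 56.5 kcal/mol at B3LYP-D3(BJ)/def2-SVP, 58.6 kcal/mol at B3LYP/def2-SVP, 61.3 kcal/mol at M06-2X/def2-TZVP and 62.8 kcal/mol at ωB97M-V/def2-TZVP.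

The reaction energies are a separate matter. For the geometry's own level the calculation finds a reaction energy in electronic energy between the minima at the two ends of the path at B3LYP-D3(BJ)/def2-SVP in the gas phase that comes to 26.8 kcal/mol. The same treatment minus its dispersion term yields a reaction energy in electronic energy between the minima at the two ends of the path at B3LYP/def2-SVP//B3LYP-D3(BJ)/def2-SVP in the gas phase that comes to 27.8 kcal/mol. Next in line stands a reaction energy in electronic energy between the minima at the two ends of the path at M06-2X/def2-TZVP//B3LYP-D3(BJ)/def2-SVP in the gas phase that comes to 29.2 kcal/mol. The fourth value is a reaction energy in electronic energy between the minima at the two ends of the path at ωB97M-V/def2-TZVP//B3LYP-D3(BJ)/def2-SVP in the gas phase that comes to 31.5 kcal/mol.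

Now the shifts in the barrier against the geometry's own level. As for the dispersion term, at B3LYP-D3(BJ)/def2-SVP, in electronic energy, the D3(BJ) dispersion term lowers the barrier, counted from the minimum at the reactant end of the path, by 2.1 kcal/mol. For the next level, going from B3LYP-D3(BJ)/def2-SVP to M06-2X/def2-TZVP//B3LYP-D3(BJ)/def2-SVP, in electronic energy in the gas phase, raises the barrier, counted from the minimum at the reactant end of the path, by 4.7 kcal/mol. Finally, going from B3LYP-D3(BJ)/def2-SVP to ωB97M-V/def2-TZVP//B3LYP-D3(BJ)/def2-SVP, in electronic energy in the gas phase, raises the barrier, counted from the minimum at the reactant end of the path, by 6.3 kcal/mol.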